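The forecaster could see the drawn molecules, the bonds that change, the level, the medium and what was asked, and it could see no number of the calculation. The reaction as drawn joins two molecules: `COC(=O)[N:5]=[N+:1]=[N-:9].Fc1cc(F)cc([C:8]#[CH:4])c1>>COC(=O)[n:5]1[n:1][n:9][cH:4][c:8]1-c1cc(F)cc(F)c1`. The step drawn here, read from left to right, is a 1,3-dipolar cycloaddition of an azide to an alkyne. Partner A is `COC(=O)[N:5]=[N+:1]=[N-:9]`, which bears N1, N5 and N9, and partner B is `[CH:4]#[C:8]c1cc(F)cc(F)c1`, which bears C4 and C8. In partner A the ester group sits on N5, N1 is the middle atom of the three-nitrogen chain, and N9 is its far end. In partner B the difluorophenyl ring sits on C8, and C4 carries the terminal hydrogen. The product on the right of the drawing has a five-membered ring. N5, N1, N9, C4 and C8 make up that ring, and N5-C8 and N9-C4 are the two bonds that form.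

The forecaster reasoned that the barrier would be set by the cost of bending the linear azide and alkyne against the gain from the two forming bonds. It also reasoned that the ester on N5 would draw electron density from the azide and make it more reactive than a simple alkyl azide. The fluorines were expected to leave the alkyne somewhat electron-poor, and the barrier was expected to stay in the range of uncatalysed additions of this kind. The forecaster reasoned that bringing two molecules together would add an entropic penalty to the free-energy barrier. It expected the ester group and the aryl ring to meet across N5-C8, and it reasoned that this bond should therefore be the longer and less developed one. N9-C4 was expected to be the shorter distance, since it would join the terminal nitrogen to the unhindered terminal carbon. The forecaster concluded that the transition state would be central along the path.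

The calculation begins with the shape of the path. The path has a single stage, and the saddle point on it has a single imaginary frequency of 396i cm-1. The optimised structure there places N5-C8 at 2.29 Å at the transition state. The forecast of 2.30 Å for N5-C8 is 0.01 Å longer than the calculated value and counts as a hit. The other new bond stands at N9-C4 at 2.05 Å. The forecast of 2.12 Å for N9-C4 is 0.07 Å longer than the calculated value and counts as a hit. Once the ring is closed, the path ends with N5-C8 at 1.38 Å at the product end of the path and N9-C4 at 1.37 Å.

Distances alone leave the bonding undescribed. The bond orders are of Wiberg's kind, in the IAO basis and the charges are IAO charges, at B3LYP-D3(BJ)/def2-SVP. The saddle point carries an N5-C8 bond order of 0.22 at the transition state and an N9-C4 bond order of 0.36. Inside the forming ring, the same structure has an N1-N9 bond order of 2.13 and a C8-C4 bond order of 2.48. N5-C8 has covered 18% of the way to its product bond order, and N9-C4 has covered 28% of the way to its product bond order. The two forming bonds have made 23% of their change in bond order on average. The computed structure also has a synchronicity of 0.80 at the transition state. The motion across the saddle divides in its own way: N5-C8 makes up 24% of the stretching of the two forming bonds in the imaginary mode, and N9-C4 makes up 76% of the stretching of the two forming bonds in the imaginary mode. As to the place of the saddle point along the path, the blind forecast that the transition state would be central does not hold: the transition state is early.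

Turning to energies, what follows is free energy (harmonic, 1 M) at ωB97M-V/def2-TZVP on geometries from B3LYP-D3(BJ)/def2-SVP in the gas phase, with each barrier counted from the separated molecules, wherever nothing else is named. Each partner has to be brought into its transition-state shape, and the two costs can be set side by side. The electronic distortion energy of partner A at B3LYP-D3(BJ)/def2-SVP in the gas phase, 21.2 kcal/mol, is larger than that of partner B, 7.7 kcal/mol. The 21.2 kcal/mol of electronic energy to distort partner A, the 7.7 kcal/mol of electronic energy to distort partner B and the electronic interaction energy of -15.3 kcal/mol between them add up to the barrier of 13.6 kcal/mol in electronic energy above the separated molecules at B3LYP-D3(BJ)/def2-SVP in the gas phase.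

Next comes the effect of the surroundings. At B3LYP-D3(BJ)/def2-SVP, in electronic energy, a conductor-like polarizable continuum model of acetonitrile in place of the gas phase raises the barrier, counted from the separated molecules, by 1.7 kcal/mol. At B3LYP-D3(BJ)/def2-SVP, in electronic energy, the SMD (solvation model based on density) continuum model of acetonitrile in place of the gas phase moves the barrier, counted from the separated molecules, by 0.6 kcal/mol: the two values count as about the same. A second pair of descriptions comes after these. At B3LYP-D3(BJ)/def2-SVP, in electronic energy, a conductor-like polarizable continuum model of toluene in place of the gas phase moves the barrier, counted from the separated molecules, by 1.0 kcal/mol: the two values count as about the same. At B3LYP-D3(BJ)/def2-SVP, in electronic energy, the SMD (solvation model based on density) continuum model of toluene in place of the gas phase moves the barrier, counted from the separated molecules, by 0.0 kcal/mol: the two values count as about the same.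

Across the whole step, the calculation has a reaction energy of -47.9 kcal/mol at ωB97M-V/def2-TZVP//B3LYP-D3(BJ)/def2-SVP in the gas phase, in free energy (harmonic, 1 M), between the separate, relaxed molecules of the two sides. The remaining question is the height of the climb. In the calculation, on the geometries optimised at B3LYP-D3(BJ)/def2-SVP, the saddle point's and those of the minima on both sides, the barrier in free energy (harmonic, 1 M) above the separated molecules in the gas phase comes to 23.0 kcal/mol at B3LYP-D3(BJ)/def2-SVP, 28.8 kcal/mol at B3LYP/6-31G(d), 23.3 kcal/mol at PBE0-D3(BJ)/def2-SVP, 26.8 kcal/mol at PBE0-D3(BJ)/def2-TZVP and 30.2 kcal/mol at ωB97M-V/def2-TZVP. The blind forecast of 28.0 kcal/mol for the barrier in free energy (harmonic, 1 M) above the separated molecules at ωB97M-V/def2-TZVP//B3LYP-D3(BJ)/def2-SVP in the gas phase lies 2.2 kcal/mol under the calculated value.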